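The question is how far along its path the saddle point of this step lies, and where that places the step among others of its class. In `C[C:9](c1ccccc1)=[N+:8]=[N-:3].[CH2:7]=[CH2:2]>>C[C@:9]1(c2ccccc2)[N:8]=[N:3][CH2:2][CH2:7]1`, the carbon C9 carries a methyl group and a phenyl group and is doubly bonded to N8, which is doubly bonded in turn to the terminal nitrogen N3. N8 bears a formal positive charge, N3 bears a formal negative charge, and these two nitrogens hold no further group. The partner is ethene, in which C7 and C2 are joined by a double bond and each carbon holds two hydrogens. Among the labelled atoms, C9 is the one that bears carbon groups. As drawn, from left to right, this step is a 1,3-dipolar cycloaddition of a diazo compound to an alkene.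

Two bonds form in this step. C9-C7 forms between the substituted carbon of the diazo compound and one carbon of ethene. N3-C2 forms between the terminal nitrogen and the other carbon of ethene. C9-N8 drops to a single bond, and C7-C2 drops to a single bond. Every pair of atoms bonded in the reactants stays bonded in the product, `C[C@:9]1(c2ccccc2)[N:8]=[N:3][CH2:2][CH2:7]1`. That product holds a five-membered ring, running from C9 to N8, N3, C2, C7 and back to C9, and its drawn structure carries no formal charges. Within the ring, N8 and N3 are doubly bonded, while C7 and C2 are two adjacent methylene groups, with C7 attached to C9 and C2 attached to N3. C9 keeps its methyl group and its phenyl group, so it has four different neighbours in the product, and the product is drawn with one configuration at that centre. Both groups stand directly on a reacting atom, at the carbon end of the new bond C9-C7. At the saddle point, the reacting atoms C9, N8, N3, C2 and C7 form a ring of five atoms.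

Counted from the complex of the two partners, the energies are electronic, at B3LYP-D3(BJ)/def2-SVP in the gas phase; how far a bond has come is measured by the share made of its change in Wiberg bond order from end to end of the path. 15.5 kcal/mol up to the saddle point, -26.3 kcal/mol from end to end of the path. At the saddle point C9-C7 measures 2.23 Å (bond order 0.35) and N3-C2 measures 2.22 Å (bond order 0.34). On the mean the two forming bonds have come 35% of their way at the saddle point; the 657 steps of its class computed alike show a median of 34%, eight of ten between 27% and 39%: this step lies inside that span. Up to a reaction energy of -23.3 kcal/mol, their median, these steps make up the more downhill half, with saddle points at a median of 32%; the other half at 37%: in this class the bonds have come less far at the saddle points of the more downhill steps; this step is of the more downhill half. Its class beside two others computed alike, in the order of their median reaction energies; each gives that median and the median of how far the bonds have come at the saddle points: 67 steps of the kind a diimide reduction of an alkyne: -89.5 kcal/mol, 15%; this step's own class, 657 steps: -23.3 kcal/mol, 34%; 152 steps of the kind a [1,5]-sigmatropic shift of a silyl group around a cyclopentadiene ring: +1.4 kcal/mol, 51%. A next step of this step's class has 7 points to allow for around the class's median: eight of ten or more of its steps keep within that; less far the more downhill that next step is. For steps of this kind the more reliable ωB97M-V/def2-TZVP puts the reaction energy about 8 kcal/mol lower than B3LYP-D3(BJ)/def2-SVP does, which would make it about -34 kcal/mol for this step. At ωB97M-V/def2-TZVP the median reaction energy for this step's class would be about -31 kcal/mol in place of -23.3 kcal/mol.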